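`C1[C@H](CC[C@H](C(=O)N(c2c(C(O)=O)sc(c2)C#CC(C)(C)C)[CH2:6][C:3](=[O:1])[N:4]2[CH2:2]COC[CH2:5]2)C1)C`

The part that moves is C3-N4, the bond joining the carbonyl carbon to the nitrogen of the six-membered morpholine ring, and you asked what turning it costs. Here is the molecule: `C1[C@H](CC[C@H](C(=O)N(c2c(C(O)=O)sc(c2)C#CC(C)(C)C)[CH2:6][C:3](=[O:1])[N:4]2[CH2:2]COC[CH2:5]2)C1)C`

What happens here is a rotation around the bond from carbon to nitrogen of a tertiary amide. Around the bond, C3 carries O1 and the methylene C6, while N4 carries the ring methylenes C5 and C2. In the form it leaves C5 stands on the side of O1, and in the form it reaches C2 does. A neural network potential named OrbMol v2 yielded the energies and geometries.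

A forecast came first, made from the structures, the kind of step and a remark on the starting form, with no number in view. The forecaster reasoned that N4 donated its lone pair into the carbonyl at C3 and O1, and that turning the bond would break this donation, leaving the nitrogen pyramidal at the saddle, with its lone pair roughly in the carbonyl plane and C3-N4 stretched toward a single bond. It took the barrier to be that of an ordinary tertiary amide in isolation, moderate because nothing around the molecule gave the polar ground state extra stabilisation. It then made small corrections: the ring oxygen weakened N4 as a donor and lowered the barrier a little, while the electronegative amide nitrogen on C6 made the carbonyl more demanding and raised it a little. Crowding between C2, C5 and the large substituent on C6 also troubled the planar start, and the twist relieved it. Finally, it treated C2 and C5 as mirror-related methylenes, leaving only remote contacts with the thiophene, acid and cyclohexane amide groups to tell the end from the start, and it judged the difference small and slightly positive.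

Barriers count from the starting form, in gas-phase electronic energy. The turn takes a climb of 15.7 kcal/mol to the saddle point. A single initial conformer stands behind the barrier. The guess for the barrier, 15.0 kcal/mol, proved 0.7 kcal/mol too low. The end lies 2.3 kcal/mol below the start. The guess of 0.3 kcal/mol for end minus start ended up 2.6 kcal/mol too high. The end form faces a return barrier of 18.0 kcal/mol. OrbMol v2 aims to copy ωB97M-V in def2-TZVPD.

Now follow the atoms through the turn. C3-N4 passes from 1.36 Å in the form it leaves to 1.43 Å at the saddle point and to 1.36 Å in the form it reaches. On the axis at the saddle point the forecaster named 1.45 Å, which is 0.02 Å too long. The angle sum at N4 moves from 359° through about 335° at the transition state to 359°. In the form it leaves the torsion angle O1-C3-N4-C5 is about 5°, at the saddle point 62°, in the form it reaches about 170°. The torsion angle O1-C3-N4-C2 runs from about 170° in the form it leaves to -65° at the saddle point and to about 0° in the form it reaches. At the saddle point C5 and C2 straddle the carbonyl plane and lean toward O1. At the saddle point C3-O1 stands at 1.20 Å; it is 1.22 Å in the form it leaves and 1.22 Å in the form it reaches. C3-C6 is 1.53 Å in the form it leaves, 1.51 Å in the transition state and 1.53 Å in the form it reaches. A turn about C6-C3 comes with the motion. Only one of the two ways over the top was followed.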